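Which bonds have to be made and broken in `CC(C)(C)[S@:5]([CH2:4][CH:7]=[CH2:1])=[O:6]>>CC(C)(C)[S:5][O:6][CH2:1][CH:7]=[CH2:4]`? As drawn, from left to right, this step is a [2,3]-sigmatropic rearrangement of an allylic sulfoxide or selenoxide (the Mislow-Evans type). You make C1-O6 and you break C4-S5. What are you starting from? The reactant is a sulfoxide: S5 carries a tert-butyl group, the oxygen O6 and an allyl group, bonded through its methylene carbon C4, and the drawing marks S5 as a stereocentre. C7 bears one hydrogen, and C1 is the terminal methylene of the alkene. What do you end with? The product is a sulfenate ester, with S5 bonded to the tert-butyl group and O6, and O6 bonded to C1. C7-C4 rises to a double bond, C1-C7 drops to a single bond, and S5-O6 drops to a single bond. C4 is now the terminal methylene. At the saddle point the reacting atoms form a ring of five atoms. One level serves throughout, B3LYP-D3(BJ)/def2-SVP, and the energies are electronic; the zero of every barrier is the reactant at its lowest located minimum; the geometries are those optimised in the gas phase, and a solvent model enters by single-point energies on them. The barrier of this step is 14.2 kcal/mol in the gas phase, 17.4 kcal/mol in a conductor-like polarizable continuum model of acetonitrile, and the shift is +3.2 kcal/mol. Among the steps counted for the class, 157 in all, the same change of medium shifts the barrier by +2.8 kcal/mol in the median, and by +1.9 kcal/mol to +3.4 kcal/mol in eight of ten; this step is one of the counted; it lies within that span. When a further step of the class is taken up, add 2.8 kcal/mol to the value in the gas phase, and the result estimates that step's barrier in the conductor-like model of acetonitrile, the margin being 0.9 kcal/mol (so far does the span reach from its median); the margin speaks of the shift alone and leaves open whether the continuum model is right. Carried out on this step, the rule gives 14.2 kcal/mol plus 2.8 kcal/mol, that is 17.0 kcal/mol; the calculation in the conductor-like model of acetonitrile gives 17.4 kcal/mol, so that 0.4 kcal/mol lies between the two, inside the margin; with nothing added the gap would be 3.2 kcal/mol. B3LYP-D3(BJ)/def2-SVP puts this step's gas-phase barrier too low: on the same geometries ωB97M-V/def2-TZVP gives 27.1 kcal/mol.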